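`C[C:8](C)=[C:7]=O.c1coc([C:2]#[CH:4])c1`

Two methyl groups sit on C8 of the ketene `C[C:8](C)=[C:7]=O`, where C8 is double-bonded to C7 and C7 is double-bonded to oxygen. The alkyne `c1coc([C:2]#[CH:4])c1` carries a furan ring on C2, attached through the ring carbon next to the ring oxygen, and a hydrogen on C4. The product side is the single molecule `C[C:8]1(C)[C:7](=O)[C:2](c2ccco2)=[CH:4]1`.

As drawn, from left to right, this step is a [2+2] cycloaddition of a ketene with an alkyne to a cyclobutenone.

Two bonds form, and each alkyne carbon gains one new partner from the ketene: in C8-C4, the end with the hydrogen is joined to the carbon with the methyl groups, and in C7-C2, the end with the furan ring is joined to the carbon with the oxygen. The drawing shows no pair of atoms losing their connection. C8-C7 drops to a single bond, and C2-C4, a triple bond in the alkyne, is a double bond in the product. The ring of the product has four members, all of them carbon. In that ring, C8 has four carbon neighbours, and the furan-bearing alkene carbon C2 stands directly beside the carbonyl carbon C7.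

The geometries come from B3LYP-D3(BJ)/def2-SVP and stay the same at both levels; each reaction energy is taken between the separate, relaxed molecules of the two sides; all energies are electronic energies in the gas phase. From B3LYP-D3(BJ)/def2-SVP to B3LYP-D3(BJ)/def2-TZVP this step's reaction energy goes from -48.7 kcal/mol to -41.4 kcal/mol, a shift of +7.3 kcal/mol. Within the class, over 76 counted steps, the median shift is +7.1 kcal/mol, with eight of ten between +5.9 kcal/mol and +8.0 kcal/mol; this step, one of those counted, lies inside that span. As to a further step of the class, add 7.1 kcal/mol to the value at B3LYP-D3(BJ)/def2-SVP, and the result estimates its reaction energy at B3LYP-D3(BJ)/def2-TZVP, give or take 1.2 kcal/mol, as far as that span reaches from the median; the margin is on the shift between the two levels alone, not on how accurate either level is. On this step: -48.7 kcal/mol plus 7.1 kcal/mol gives -41.6 kcal/mol; at B3LYP-D3(BJ)/def2-TZVP the calculation gives -41.4 kcal/mol, 0.2 kcal/mol away, inside the margin.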